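`CO/[CH:3]=[CH:8]/[CH:7]=[CH:2]/C.FC[CH:9]=[O:4]`

What happens to the barrier of this ring closure when the group on C3 changes from methoxy to formyl?

Let us put the methoxy member on the board: `CO/[CH:3]=[CH:8]/[CH:7]=[CH:2]/C.FC[CH:9]=[O:4]>>CO[C@@H:3]1[CH:8]=[CH:7][C@H:2](C)[O:4][C@H:9]1CF`. The diene `C/[CH:2]=[CH:7]/[CH:8]=[CH:3]/OC` carries the methoxy group on C3 and a methyl group on C2, at the other end of the diene. The aldehyde `[O:4]=[CH:9]CF` brings C9 and O4. Two bonds form, C3-C9 and C2-O4, and a six-membered ring closes with O4 in it. Reading across the drawing, C3-C8 and C7-C2 each drop to a single bond, C8-C7 rises to a double bond, and C9-O4 drops to a single bond.

Now we make the one change. The formyl member has the same aldehyde and the same bonds to make, with a formyl group on C3 in place of the methoxy group: `C/[CH:2]=[CH:7]/[CH:8]=[CH:3]/C=O`. The change sits directly on an atom that gains a bond, at one end of the new bond C3-C9.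

That leaves us three questions. How high is each barrier? What happens at the transition state to C3-C9, and to C2-O4 at the other end of the diene? And where does each step end?

We take the barriers to begin with. What follows is electronic energy at ωB97M-V/def2-TZVP on geometries from B3LYP-D3(BJ)/def2-SVP in the gas phase, with each barrier counted from the separated molecules, wherever nothing else is named. Each member's transition state is the exo one; the endo paths are not compared here. In the calculation, going from the methoxy member to the formyl member lowers the barrier in electronic energy above the separated molecules at ωB97M-V/def2-TZVP//B3LYP-D3(BJ)/def2-SVP in the gas phase by 5.3 kcal/mol, from 25.8 kcal/mol to 20.5 kcal/mol.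

Now we look at the two transition states, beginning with C3-C9, the bond with the changed group at one of its ends. In the optimised structures, C3-C9 at the transition state of the methoxy member, 2.08 Å, is shorter than that bond at the transition state of the formyl member, 2.15 Å. We move along the diene to C2, where the oxygen of the aldehyde is attaching. Here C2-O4 at the transition state of the formyl member, 1.93 Å, is shorter than that bond at the transition state of the methoxy member, 1.98 Å.

Lengths are one measure, and bond orders are another. By bond order is meant the Wiberg bond order in the IAO basis, at B3LYP-D3(BJ)/def2-SVP. How much of the change have the two new bonds made, and how evenly? On both counts, the two members are about the same in the mean share of their change in bond order that the two forming bonds have made and the synchronicity, all at the transition state. Within the formyl member, C2-O4 and C3-C9 are about equally far along at the transition state of the formyl member. Along the reaction path, the transition state is central in both members.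

At the end of the step stand the two ring products, and the reaction energy in electronic energy between the separate, relaxed molecules of the two sides at ωB97M-V/def2-TZVP//B3LYP-D3(BJ)/def2-SVP in the gas phase for the methoxy member, -25.6 kcal/mol, and that for the formyl member, -24.8 kcal/mol, are about the same.

Does the C3-C9 distance at the transition state go along with the barrier in this pair?

In this pair the lower barrier in electronic energy above the separated molecules at ωB97M-V/def2-TZVP//B3LYP-D3(BJ)/def2-SVP in the gas phase goes with the longer C3-C9 distance at the transition state.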